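The ethoxycarbonyl member: `[F:9][C:6][F:1].CCOC(=O)C(C)(C)[C:2]#[CH:4]>>CCOC(=O)C(C)(C)[C:2]1=[CH:4][C:6]1([F:9])[F:1]`. The 3-fluorophenyl member: `[F:9][C:6][F:1].CC(C)(c1cccc(F)c1)[C:2]#[CH:4]>>CC(C)(c1cccc(F)c1)[C:2]1=[CH:4][C:6]1([F:9])[F:1]`. The two reactions shown share their class: either one, taken from left to right as drawn, is an addition of a singlet carbene to an alkyne (a cyclopropene forms).

The ethoxycarbonyl member and the 3-fluorophenyl member share their reacting atoms and their labels, and the same partner stands on the left-hand side of each: a carbene whose carbon C6 bears the two fluorine atoms F1 and F9. Beside it stands a terminal alkyne, in which C2 and C4 are joined by a triple bond; C4 bears a hydrogen atom, and C2 is bonded to a quaternary carbon that carries two methyl groups. The right-hand side of each reaction is a single molecule with a three-membered ring of C2, C4 and C6. It has two bonds that the left-hand side lacks: C6-C4 and C6-C2 are new bonds. Of the three bonds drawn between C2 and C4, one is gone, and C2-C4 stands as a double bond in the ring. The one group that is changed is the remaining substituent of the quaternary carbon: an ethoxycarbonyl group, attached through its carbonyl carbon, in the ethoxycarbonyl member, and a 3-fluorophenyl group, attached through a ring carbon, in the 3-fluorophenyl member. On both sides of each reaction this group stands neither on an atom whose bonds change nor next to one: the quaternary carbon lies between it and C2, and C4 and C6 are further off.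

Both reaction energies are defined alike: the difference between the separate, relaxed molecules of the two sides, with the left-hand side subtracted; the reaction energies compared are electronic ones, for the gas phase; a difference of 1.0 kcal/mol or less is too close to call; above that, the lower reaction energy is the more negative or less positive one; the four numbers rest on the structures optimised at B3LYP-D3(BJ)/def2-SVP. Taken at B3LYP/def2-SVP, the reaction energy is -55.4 kcal/mol in the ethoxycarbonyl member's case and -54.2 kcal/mol in the 3-fluorophenyl member's: the ethoxycarbonyl member is lower in reaction energy by 1.2 kcal/mol. At B3LYP-D3(BJ)/def2-SVP, -59.4 kcal/mol is computed as the reaction energy of the ethoxycarbonyl member, -57.8 kcal/mol as that of the 3-fluorophenyl member; the ethoxycarbonyl member's reaction energy is the lower of the two, by 1.6 kcal/mol. The difference, the 3-fluorophenyl member's reaction energy less the ethoxycarbonyl member's, is itself a reaction energy: that of a formal exchange, the 3-fluorophenyl member's reaction run forwards and the ethoxycarbonyl member's run backwards. From B3LYP/def2-SVP to B3LYP-D3(BJ)/def2-SVP, -4.0 kcal/mol is the shift of the ethoxycarbonyl member's reaction energy and -3.6 kcal/mol that of the 3-fluorophenyl member's; that takes the difference from +1.2 kcal/mol to +1.6 kcal/mol: a change of 0.4 kcal/mol. From 135 reactions of this class 177 pairs were formed and counted: signs aside, the median is 4.7 kcal/mol for a reaction energy's shift and 0.4 kcal/mol for a difference's change, and 1.0 kcal/mol bounds the change in eight pairs out of ten; a lower member is named at B3LYP/def2-SVP in 55 pairs; at B3LYP-D3(BJ)/def2-SVP that member stays lower in 42, gives way in 1, and the call is too close in 12; this pair was itself counted. For a pair of the class that was not counted, estimate the difference at B3LYP-D3(BJ)/def2-SVP by the one at B3LYP/def2-SVP; eight times out of ten the two lie within 1.0 kcal/mol; the ranking is kept in 42 of 55 ranked pairs; for a single reaction energy the median shift is 4.7 kcal/mol, two times the difference's 0.4 kcal/mol or more; whether either level is right in itself, these counts do not say. For this pair the rule is off by 0.4 kcal/mol, a miss within the 1.0 kcal/mol that covers eight pairs in ten; and the ethoxycarbonyl member keeps the lower reaction energy from B3LYP/def2-SVP to B3LYP-D3(BJ)/def2-SVP.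

How often such an estimate holds was counted on some computed cases of the class; for further cases it may hold less often.

B3LYP-D3(BJ)/def2-SVP puts the reaction energies too low: on the same geometries ωB97M-V/def2-TZVP gives -51.8 kcal/mol for the ethoxycarbonyl member and -51.0 kcal/mol for the 3-fluorophenyl member.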